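`N#C[C:9]1=[C:7](c2c(F)c(F)c(F)c(F)c2F)[C@@H:4]2O[C@H:2]1[CH:8]=[CH:1]2`

The cyano group sits on C9 and the pentafluorophenyl group on C7, and a double bond joins these two carbons. Each of them is bonded to a bridgehead carbon: C7 to C4, and C9 to C2. C4 and C2 each carry one hydrogen and share a bridging oxygen atom. The remaining bridge consists of C1 and C8, two carbons joined by a double bond and bearing one hydrogen each, with C1 bonded to C4 and C8 bonded to C2.

The step as drawn runs `N#C[C:9]1=[C:7](c2c(F)c(F)c(F)c(F)c2F)[C@@H:4]2O[C@H:2]1[CH:8]=[CH:1]2>>N#C[C:9]#[C:7]c1c(F)c(F)c(F)c(F)c1F.o1[cH:4][cH:1][cH:8][cH:2]1`. As drawn, from left to right, this step is a retro-Diels-Alder loss of an alkyne from a 7-oxanorbornadiene to a furan.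

Which bonds must change on the way from one side to the other? Two bonds break, C4-C7 and C2-C9, and one molecule gives two. The oxygen stays bonded to C4 and C2, and the five-membered furan ring is made up of that oxygen with C4, C1, C8 and C2. In that ring, C4-C1 and C8-C2 each rise to a double bond, and C1-C8 drops to a single bond. C9-C7 becomes the triple bond of the alkyne. C9 keeps its cyano group and C7 its pentafluorophenyl group, so the alkyne carries both.

Where do the structures of the path come from? The saddle point and the minima on both sides were optimised at B3LYP-D3(BJ)/def2-SVP in the gas phase, and every other level is a single point on those structures. Energies are given in electronic energy at B3LYP-D3(BJ)/def2-SVP in the gas phase, unless something else is named, and a barrier is counted from the reactant at its lowest located minimum.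

What does each of the other levels do to the barrier of this step? Two of them share a functional and differ in basis set, and the third has a functional of its own. Begin with the pair. In electronic energy in the gas phase, the change from B3LYP-D3(BJ)/def2-SVP to M06-2X/6-31G(d)//B3LYP-D3(BJ)/def2-SVP raises the barrier, counted from the reactant at its lowest located minimum, by 5.0 kcal/mol. For its partner in the pair, in electronic energy in the gas phase, the change from B3LYP-D3(BJ)/def2-SVP to M06-2X/def2-TZVP//B3LYP-D3(BJ)/def2-SVP raises the barrier, counted from the reactant at its lowest located minimum, by 3.1 kcal/mol. The remaining level closes the round: in electronic energy in the gas phase, the change from B3LYP-D3(BJ)/def2-SVP to ωB97X-D/def2-SVP//B3LYP-D3(BJ)/def2-SVP raises the barrier, counted from the reactant at its lowest located minimum, by 8.0 kcal/mol.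

How high is the barrier itself at each level? The barrier in electronic energy above the reactant at its lowest located minimum in the gas phase, always with the saddle point and the minima on both sides as optimised at B3LYP-D3(BJ)/def2-SVP, comes to 31.3 kcal/mol at B3LYP-D3(BJ)/def2-SVP, 36.3 kcal/mol at M06-2X/6-31G(d), 34.4 kcal/mol at M06-2X/def2-TZVP and 39.3 kcal/mol at ωB97X-D/def2-SVP.

One question is still open: how far do the separated alkyne and furan lie from the reactant at each of these levels? The calculation arrives at a reaction energy of 15.0 kcal/mol in electronic energy between the separate, relaxed molecules of the two sides at B3LYP-D3(BJ)/def2-SVP in the gas phase. Next stands a reaction energy of 20.1 kcal/mol in electronic energy between the separate, relaxed molecules of the two sides at M06-2X/6-31G(d)//B3LYP-D3(BJ)/def2-SVP in the gas phase. Its partner in the pair has a reaction energy of 14.1 kcal/mol in electronic energy between the separate, relaxed molecules of the two sides at M06-2X/def2-TZVP//B3LYP-D3(BJ)/def2-SVP in the gas phase. The remaining level gives a reaction energy of 20.3 kcal/mol in electronic energy between the separate, relaxed molecules of the two sides at ωB97X-D/def2-SVP//B3LYP-D3(BJ)/def2-SVP in the gas phase.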